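Look at this step with me: `c1ccc([C:7]#[N+:9][CH2-:5])cc1.NC(=O)[CH:4]=[CH2:2]>>NC(=O)[C@@H:4]1[CH2:5][N:9]=[C:7](c2ccccc2)[CH2:2]1`. Which bonds have to be made? C7-C2 and C5-C4 are the two new ones, and each of them joins one reactant to the other. Which bonds have to be broken? Outright, none: C2-C4 drops to a single bond, and that is the change you can read at the alkene carbons.

Let's walk along the reactant with the phenyl group. C7 carries the phenyl ring and a triple bond to N9, and N9 is bonded to C5, a methylene end. As drawn, N9 bears a formal plus charge and C5 a formal minus charge. So you have a chain of three atoms, C7, N9 and C5, and its two outer atoms are the ones that take up new bonds. Now the reactant with the amide group. C4 carries the amide group and one hydrogen, C2 is a methylene end, and a double bond joins them. That gives you two atoms to bridge the outer atoms of the chain.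

Which end bonds to which? C5 bonds to C4, the carbon with the amide group, and C7 bonds to C2. What does that build? Count around the product: C4, C5, N9, C7, C2 and back to C4, a ring of five atoms. Three of them come from one reactant and two from the other. The triple bond of the reactant stands in the product as a carbon-nitrogen double bond, with the phenyl ring still on its carbon. The product carries no formal charges. C4 is a stereocentre as drawn, holding the amide group, a hydrogen and two ring carbons. The amide group and the phenyl ring come through the step with their own bonds unchanged.

C7-C2 and C5-C4 form in the same step, and in the transition state of this step the amide carbonyl group is s-cis to the reacting C2-C4 double bond. How high does that saddle point stand?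

Energies are electronic, at B3LYP-D3(BJ)/def2-SVP; the barrier is counted from the complex of the two partners; each number in a solvent rests on single points at the gas-phase geometries and is set against the gas phase; 0.5 kcal/mol or less counts as about the same. The calculation finds a barrier of 5.5 kcal/mol in the gas phase. For acetonitrile, the conductor-like model lowers the barrier by 1.8 kcal/mol; SMD lowers it by 1.3 kcal/mol. For toluene, the conductor-like model lowers the barrier by 0.9 kcal/mol; SMD lowers it by 0.6 kcal/mol. Of the two solvents in the conductor-like model, acetonitrile gives the lower barrier, by 0.9 kcal/mol. Charges are IAO charges. The labelled atoms are C7, N9 and C5 of the reactant with the phenyl group and C2 and C4 of the reactant with the amide group, and at them C7-C2 and C5-C4 form and C2-C4 drops to a single bond. At the transition state the labelled atoms bear about as much charge, signs aside, as at the reactant end of the path. Of every 100 steps computed alike whose labelled atoms bear about as much charge, signs aside, at the transition state, acetonitrile in the conductor-like model lowers the barrier in 51, leaves it about the same in 33 and raises it in 16: this step is one of the 51 with the lower barrier; in SMD acetonitrile lowers this step's barrier.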